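Start with what sits on the reacting atoms. One partner is `C[N-:8][N+:9]#[C:5]C(F)(F)F`, a chain of three reacting atoms. C5 at one end carries the trifluoromethyl group, N9 sits in the middle with the formal positive charge, and N8 at the other end carries a methyl group and the formal negative charge. The other partner is `CO/[CH:7]=[CH:6]/C`, an alkene with the methoxy group on C7 and a methyl group on C6, the two groups trans across the double bond. The product is `CO[C@@H:7]1[C:5](C(F)(F)F)=[N:9][N:8](C)[C@H:6]1C`, a five-membered ring made of three carbons and two nitrogens.

Comparing the drawings, C5-C7 forms and N8-C6 forms. So the carbon with the trifluoromethyl group ends up next to the carbon with the methoxy group, and the nitrogen with the methyl group ends up next to the carbon with the methyl group. C7-C6 drops to a single bond. C5-N9, drawn triple in the starting material, is drawn double in the ring. The reacting atoms form a ring of five atoms at the transition state.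

That leaves several questions. How does the making of the two new bonds spread over the path? Where along that path does the transition state lie, and how far has each new bond come there? How high is the climb, and where does the energy end up once the ring is closed?

Two conventions are needed for the walk along the path: the level is B3LYP-D3(BJ)/def2-SVP in the gas phase and the energies are given in electronic energy, unless something else is named; a barrier is counted from the complex of the two partners. Also, by bond order is meant the Wiberg bond order in the IAO basis.

At the reactant end, the thing to look at is the gap between the two ends of the three-atom chain and the two alkene carbons: at 2% of the stretch of the path in which the bonds change the electronic energy at B3LYP-D3(BJ)/def2-SVP in the gas phase is 6.3 kcal/mol above the complex of the two partners, with C5-C7 at 2.69 Å (bond order 0.06), N8-C6 at 2.69 Å (0.06).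

Next comes the top of the profile. In the calculation, the transition state lies at 31% of the stretch of the path in which the bonds change. As for its character, judged by how far the bond changes have come, the transition state is early. For the two new bonds, at the transition state, N8-C6 and C5-C7 are about equally far along. The cost of getting there is a barrier of 9.6 kcal/mol in electronic energy above the complex of the two partners at B3LYP-D3(BJ)/def2-SVP in the gas phase. On the same geometries, a second method finds a barrier of 12.7 kcal/mol in electronic energy above the complex of the two partners at ωB97M-V/def2-TZVP//B3LYP-D3(BJ)/def2-SVP in the gas phase.

Beyond the top, the question is where each new bond passes its midpoint. The computed path shows that C5-C7 is half changed at 52% of the stretch of the path in which the bonds change, and N8-C6 is half changed at 51% of that stretch. On the overall course, along the path the bonds change in one stage.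

What remains is the product end, where the two distances and the energy of the closed ring are worth reading: at 100% of the stretch of the path in which the bonds change the electronic energy at B3LYP-D3(BJ)/def2-SVP in the gas phase is 40.7 kcal/mol below the complex of the two partners, with C5-C7 at 1.68 Å (bond order 0.90), N8-C6 at 1.54 Å (0.93).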